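`C[C@@:7]1(c2ccco2)[CH:6]=[CH:3][C:9]1=O`

Question: what does exchanging the acetoxy group on C7 for a 2-furyl group do to the ring opening of these two ketones, and what differs at the transition state?

The structures come first. The 2-furyl member reacts as `C[C@@:7]1(c2ccco2)[CH:6]=[CH:3][C:9]1=O>>C/[C:7](c1ccco1)=[CH:6]/[CH:3]=[C:9]=O`, and the acetoxy member reacts as `CC(=O)O[C@@:7]1(C)[CH:6]=[CH:3][C:9]1=O>>CC(=O)O/[C:7](C)=[CH:6]\[CH:3]=[C:9]=O`. Each reactant holds a four-membered ring with a ketone carbonyl and one carbon-carbon double bond in it. In the labelled drawings, C7 is a ring carbon with four neighbours: C9, C6, a methyl group and the group that varies. In the acetoxy member, the varied group is joined to C7 through an oxygen atom. In the 2-furyl member, it is joined to C7 through a carbon of the furyl ring, the one next to the ring oxygen. C9 is the carbonyl carbon, while C3 and C6 are the two doubly bonded ring carbons, each bearing one hydrogen.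

The varied group therefore sits directly on an atom that loses a bond: C9-C7 breaks in this step. In the same step, C9-C3 rises to a double bond, C6-C7 rises to a double bond, and C3-C6 drops to a single bond. The open chain that results ends at C9 in a ketene unit, and C7 keeps both of its substituents.

Four things remain open. How high is the barrier in each member? How far has C9-C7 come at each transition state? What charge does C7 carry there? Where does each step end?

The barrier comes first. The setting, unless another is named: electronic energy, ωB97M-V/def2-TZVP//B3LYP-D3(BJ)/def2-SVP, the gas phase; a barrier is measured from the minimum at the reactant end of the path. With the group on C7 as the one change, going from the acetoxy member to the 2-furyl member lowers the barrier in electronic energy above the minimum at the reactant end of the path at ωB97M-V/def2-TZVP//B3LYP-D3(BJ)/def2-SVP in the gas phase by 7.3 kcal/mol, from 36.0 kcal/mol to 28.7 kcal/mol.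

Now to the two transition states. The bond orders are of Wiberg's kind, in the IAO basis and the charges are IAO charges, at B3LYP-D3(BJ)/def2-SVP. The bond to ask about is C9-C7, the one that breaks at the carbon bearing the varied group. In this step, the transition state is late in both members, and the two members are about the same in the share of its change in bond order that C9-C7 has made and the charge on C9, all at the transition state.

The atom to look at next is C7 itself, the carrier of the varied group. At this atom, the charge on C7 at the transition state of the 2-furyl member, -0.07 e, is more negative than that at the transition state of the acetoxy member, 0.11 e.

Then comes the end of the path, the open-chain product of each member. For the step as a whole, the reaction energy in electronic energy between the minima at the two ends of the path at ωB97M-V/def2-TZVP//B3LYP-D3(BJ)/def2-SVP in the gas phase for the acetoxy member, -4.3 kcal/mol, is higher than that for the 2-furyl member, -5.6 kcal/mol.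

One last comparison returns to the barrier. The 2-furyl member has a 24.1 kcal/mol barrier in electronic energy above the minimum at the reactant end of the path at B3LYP-D3(BJ)/def2-SVP in the gas phase for the 2-furyl member. The acetoxy member has a 32.0 kcal/mol barrier in electronic energy above the minimum at the reactant end of the path at B3LYP-D3(BJ)/def2-SVP in the gas phase for the acetoxy member.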